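Two bonds have to change in `C/[C:2](=[CH:5]/[CH-:4][N+:8](c1cccnc1)=[CH2:1])[CH3:9]>>C[C:2](/[CH:5]=[CH:4]\[N:8](c1cccnc1)[CH3:1])=[CH2:9]`: H9-C1 has to form and H9-C9 has to break. The step drawn here, read from left to right, is a [1,6] shift of hydrogen from a methyl group, cis to the dipole on the far carbon of the vinyl group, to the methylene end of a vinyl azomethine ylide, giving an N-methyl-1-aminodiene.

Read the left side with me. C9 is a methyl carbon on C2, and you find H9 on it. C2 bears a second methyl group and is joined by a double bond to C5. C5 is bonded to C4, which carries a formal negative charge, and C4 is attached to N8. N8 carries the formal positive charge, stands in a double bond to C1, and also holds a pyridine ring, which is drawn alike on both sides.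

Now read the right side. The former H9 stands on C1, which is now a methyl carbon on N8, and C9 is a methylene end on C2. Both formal charges are gone. The chain runs from C9 through C2, C5, C4 and N8 to C1, and the drawing rewrites it: C9-C2 rises to a double bond, C5-C4 rises to a double bond, C2-C5 drops to a single bond, and N8-C1 drops to a single bond.

Two conventions come next. Unless something else is named, barriers are counted from the minimum at the reactant end of the path and given in electronic energy, in the gas phase, at B3LYP-D3(BJ)/def2-SVP. Bond orders are Wiberg bond orders in the IAO basis. In the calculation, the path runs in one stage.

Keep your eye on H9 and its two neighbours, C9 and C1. 25% of the way along the stretch of the path in which the bonds change, the electronic energy at B3LYP-D3(BJ)/def2-SVP in the gas phase lies 2.3 kcal/mol above the minimum at the reactant end of the path; H9-C1 measures 1.71 Å (bond order 0.19), H9-C9 measures 1.17 Å (0.74).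

Where does the transition state lie for H9 on its way from C9 to C1? The transition state is reached at 35% of the stretch of the path in which the bonds change. How far have H9-C1 and H9-C9 come at the transition state? At the transition state the two forming and breaking bonds stand, on average, at 30% of their change in bond order; under 40% counts as early and over 60% as late, so it is early; the per cent of the stretch measures something else, the place on the way. And how high is the barrier to moving H9 from C9 to C1? The calculation finds a barrier that comes to 2.8 kcal/mol in electronic energy above the minimum at the reactant end of the path at B3LYP-D3(BJ)/def2-SVP in the gas phase, and next to it stands a barrier that comes to 5.7 kcal/mol in electronic energy above the minimum at the reactant end of the path at ωB97M-V/def2-TZVP//B3LYP-D3(BJ)/def2-SVP in the gas phase.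

Now look again at C1 and C9. 95% of the way along the stretch of the path in which the bonds change, the electronic energy at B3LYP-D3(BJ)/def2-SVP in the gas phase lies 19.8 kcal/mol below the minimum at the reactant end of the path; H9-C1 measures 1.10 Å (bond order 0.89), H9-C9 measures 2.00 Å (0.05).

The path goes on beyond the point at 95% of that stretch: the energy there is still 6.7 kcal/mol above the minimum at the product end of the path. The step as a whole comes with a reaction energy that comes to -26.5 kcal/mol in electronic energy between the minima at the two ends of the path at B3LYP-D3(BJ)/def2-SVP in the gas phase.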